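The reactant `C[C:9]1(C)[S:7][CH:1]=[CH:3][CH:2]=[C:4]1C1CC1` is a six-membered ring that holds one sulfur atom. Its saturated carbon, C9, carries two methyl groups and is bonded to S7, and the neighbouring ring carbon, C4, carries a cyclopropyl group. The other member, `C[C:9]1(C)[CH:4]=[CH:2][CH:3]=[CH:1][S:7]1`, has the same ring and the same two methyl groups, with a hydrogen on C4. That group on C4 is the one change in the pair. The reaction as drawn for the cyclopropyl member is `C[C:9]1(C)[S:7][CH:1]=[CH:3][CH:2]=[C:4]1C1CC1>>C[C:9](C)=[C:4](C1CC1)/[CH:2]=[CH:3]\[CH:1]=[S:7]`. One bond is drawn as breaking, S7-C9, and the ring opens there. In the open chain S7-C1, C9-C4 and C2-C3 each rise to a double bond, while C4-C2 and C3-C1 each drop to a single bond. The varied group stands on C4, an atom next to C9, which is one end of the breaking bond.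

The forecaster reasoned that C9 would flatten as the ring opened and that its methyl groups would swing toward the ring plane. It expected one methyl group to end up cis to the substituent on C4 across the new double bond. The forecaster expected that contact to be partly present already at the transition state, and it thought a hydrogen on C4 would feel almost none of it. Cyclopropyl was thought to offer some help as a mild donor, yet the forecaster judged C4 a poor position for such help. The forecaster concluded that the contact would outweigh the help, and it thought a twist of the cyclopropyl group out of plane would temper the contact. The forecaster expected the hydrogen member to have the lower barrier, and it guessed a definite size for the gap.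

The setting, unless another is named: electronic energy, ωB97M-V/def2-TZVP//B3LYP-D3(BJ)/def2-SVP, the gas phase, with a barrier measured from the reactant at its lowest located minimum. The blind forecast that the hydrogen member would have the lower barrier holds: the barrier in electronic energy above the reactant at its lowest located minimum at ωB97M-V/def2-TZVP//B3LYP-D3(BJ)/def2-SVP in the gas phase for the hydrogen member, 30.9 kcal/mol, is lower than that for the cyclopropyl member, 32.1 kcal/mol. On the size of the difference, the blind forecast of 1.5 kcal/mol for the gap by which the hydrogen member would lie below the other, both barriers taken in electronic energy above the reactant at its lowest located minimum at ωB97M-V/def2-TZVP//B3LYP-D3(BJ)/def2-SVP in the gas phase, came out 0.3 kcal/mol too large, which counts as a hit. Read from one member to the other in the calculation, the barrier in electronic energy above the reactant at its lowest located minimum at ωB97M-V/def2-TZVP//B3LYP-D3(BJ)/def2-SVP in the gas phase of the cyclopropyl member lies 1.2 kcal/mol above that of the hydrogen member.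

What do the two transition states look like around the bond that breaks? The charges are IAO charges and the bond orders are of Wiberg's kind, in the IAO basis, at B3LYP-D3(BJ)/def2-SVP. At the two ends of S7-C9, the two members are about the same in the charge on S7 and the charge on C9, all at the transition state. As for the position of the saddle point on the path, the transition state is late in both members. The path ends at the open chain, and here the reaction energy in electronic energy between the reactant and the product, each at its lowest located minimum at ωB97M-V/def2-TZVP//B3LYP-D3(BJ)/def2-SVP in the gas phase for the cyclopropyl member, 21.0 kcal/mol, is higher than that for the hydrogen member, 17.2 kcal/mol. Finally, with the method that supplied the geometries, the barrier in electronic energy above the reactant at its lowest located minimum at B3LYP-D3(BJ)/def2-SVP in the gas phase for the hydrogen member, 22.6 kcal/mol, is lower than that for the cyclopropyl member, 23.8 kcal/mol.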